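Which bonds have to be made and broken in `CCc1cccc([C:6]#[N+:2][S-:9])c1.C[CH:7]=[CH2:5]>>CCc1cccc([C:6]2=[N:2][S:9][CH2:5][C@@H:7]2C)c1`? Two bonds form, C6-C7 and S9-C5. No pair of atoms bonded in the reactants comes apart. C6-N2 goes from a triple bond in the reactant to a double bond in the product, and C7-C5 drops to a single bond.

What does each partner bring to these bonds? The first partner is a nitrile sulfide: a chain of three atoms, C6, N2 and S9, with a formal positive charge on N2 and a formal negative charge on S9. C6 is attached to an aryl ring, and an ethyl group stands meta to that attachment. Neither the aryl ring nor the ethyl group takes part in these bond changes. The second partner is propene. Its double bond joins C7, which bears the methyl group and one hydrogen, to C5, the methylene end.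

Which end joins which? As drawn, C6 bonds to C7, the carbon with the methyl group, and S9 bonds to C5, the methylene carbon. The methyl group therefore stands on the ring carbon next to C6, and the sulfur is attached to the methylene carbon.

What does the product look like? Going round the new ring gives C6, N2, S9, C5, C7 and back to C6: a ring of five atoms. The nitrogen-sulfur link stays in place, and the formal charges on N2 and S9 are gone. C6 keeps the aryl ring and holds the one double bond of the ring, to N2. C5 keeps its two hydrogens. C7 keeps its methyl group and its hydrogen, and as a stereocentre it is drawn with one configuration.

How high is the barrier to this ring closure?

Energies are electronic, at B3LYP-D3(BJ)/def2-SVP; the barrier is counted from the complex of the two partners; each number in a solvent rests on single points at the gas-phase geometries and is set against the gas phase; 0.5 kcal/mol or less counts as about the same. In the calculation, the step has a barrier of 13.8 kcal/mol in the gas phase.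

In the conductor-like model acetonitrile raises the barrier by 1.1 kcal/mol and toluene raises it by 0.5 kcal/mol: the second counts as about the same as in the gas phase. In SMD acetonitrile raises the barrier by 1.0 kcal/mol and toluene raises it by 0.8 kcal/mol. The conductor-like model and SMD lie within 0.5 kcal/mol of each other in the barrier, for each solvent.

Charges are IAO charges. As drawn, the labelled atoms are C6, N2 and S9 of the nitrile sulfide and C7 and C5 of propene: C6-C7 and S9-C5 form, C6-N2 becomes a double bond, and C7-C5 drops to a single bond. At the transition state the labelled atoms bear about as much charge, signs aside, as at the reactant end of the path. Take 100 steps computed alike whose labelled atoms bear about as much charge, signs aside, at the transition state: acetonitrile in the conductor-like model lowers the barrier in 46 of them, leaves it about the same in 36 and raises it in 18; this step is among the 18 with the higher barrier; in SMD acetonitrile raises this step's barrier.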